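I start from the drawing: `Cl/[CH:5]=[CH:4]/[CH:7]=[CH2:8].c1coc(C[CH:3]=[O:2])c1>>Cl[C@H:5]1[CH:4]=[CH:7][CH2:8][C@H:3](Cc2ccco2)[O:2]1`. Chlorine sits on C5. C5 opens a diene that runs through C4 and C7 to a bare methylene end at C8. C3 is an aldehyde carbon with O2 on it, and a methylene link joins C3 to a furan ring. That much I can commit to. Two bonds form: C8-C3 and C5-O2. A ring of six atoms closes, so chlorine ends up on a ring carbon beside O2. C7-C4 rises to a double bond. C8-C7 drops to a single bond, and C4-C5 does too. C3-O2 drops to a single bond.

The step drawn here, read from left to right, is a hetero-Diels-Alder reaction of a diene with a heterodienophile.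

How hard should this be? The forecaster reasoned that the chlorine would neither strongly activate nor deactivate the diene. It expected the aldehyde to bring no strong activating group to its carbonyl. It judged that the electronic match between the partners would be modest. The forecaster concluded that this uncatalysed pairing would make the barrier a demanding one. The forecaster reasoned that two pi bonds would be traded for two sigma bonds, and that the strong carbon-oxygen sigma bond would help. It expected the loss of the conjugated diene and of the carbonyl pi bond to temper that gain. It expected a moderately exothermic step.

Now I need a number. The level is ωB97M-V/def2-TZVP//B3LYP-D3(BJ)/def2-SVP in the gas phase, the energies are given in electronic energy and a barrier is counted from the separated molecules, unless something else is named. The climb to the saddle point comes out as a barrier of 22.8 kcal/mol above the separated molecules, in electronic energy at ωB97M-V/def2-TZVP//B3LYP-D3(BJ)/def2-SVP in the gas phase. The blind forecast of 29.0 kcal/mol for the barrier in electronic energy above the separated molecules at ωB97M-V/def2-TZVP//B3LYP-D3(BJ)/def2-SVP in the gas phase lies 6.2 kcal/mol over the calculated value.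

I keep the saddle point and change the kind of energy. With zero-point energy I get a barrier of 25.0 kcal/mol above the separated molecules, in electronic energy with zero-point energy at ωB97M-V/def2-TZVP//B3LYP-D3(BJ)/def2-SVP in the gas phase. Enthalpy gives a barrier of 24.0 kcal/mol above the separated molecules, in enthalpy at ωB97M-V/def2-TZVP//B3LYP-D3(BJ)/def2-SVP in the gas phase. Moving to free energy, I reach a barrier of 38.7 kcal/mol above the separated molecules, in free energy (harmonic, 1 atm) at ωB97M-V/def2-TZVP//B3LYP-D3(BJ)/def2-SVP in the gas phase. Treating the low modes separately, I land on a barrier of 39.4 kcal/mol above the separated molecules, in free energy (low modes after Grimme, 1 atm) at ωB97M-V/def2-TZVP//B3LYP-D3(BJ)/def2-SVP in the gas phase.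

The standard state of a free energy for a dissolved species is a fixed reference concentration at which each species is counted. Switching to that standard state, I get a barrier of 36.8 kcal/mol above the separated molecules, in free energy (harmonic, 1 M) at ωB97M-V/def2-TZVP//B3LYP-D3(BJ)/def2-SVP in the gas phase. The low-mode treatment at that standard state gives a barrier of 37.5 kcal/mol above the separated molecules, in free energy (low modes after Grimme, 1 M) at ωB97M-V/def2-TZVP//B3LYP-D3(BJ)/def2-SVP in the gas phase.

Now the geometries stay and the level changes. The barrier in electronic energy above the separated molecules in the gas phase, always with the saddle point and the minima on both sides as optimised at B3LYP-D3(BJ)/def2-SVP, comes to 17.7 kcal/mol at B3LYP-D3(BJ)/def2-SVP, 21.3 kcal/mol at M06-2X/6-311+G(d,p), 23.3 kcal/mol at M06-2X/def2-TZVP, 24.4 kcal/mol at ωB97X-D/def2-TZVP and 22.8 kcal/mol at ωB97M-V/def2-TZVP. I take the shifts one at a time. With B3LYP-D3(BJ)/def2-SVP as the reference, M06-2X/6-311+G(d,p)//B3LYP-D3(BJ)/def2-SVP gives a barrier, counted from the separated molecules, that is 3.6 kcal/mol higher, in electronic energy in the gas phase. With B3LYP-D3(BJ)/def2-SVP as the reference, M06-2X/def2-TZVP//B3LYP-D3(BJ)/def2-SVP gives a barrier, counted from the separated molecules, that is 5.6 kcal/mol higher, in electronic energy in the gas phase. With B3LYP-D3(BJ)/def2-SVP as the reference, ωB97X-D/def2-TZVP//B3LYP-D3(BJ)/def2-SVP gives a barrier, counted from the separated molecules, that is 6.7 kcal/mol higher, in electronic energy in the gas phase.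

The continuum solvent comes last. The barrier, counted from the separated molecules, rises by 1.9 kcal/mol on the way from the gas phase into a conductor-like polarizable continuum model of acetonitrile, at B3LYP-D3(BJ)/def2-SVP, in electronic energy. The barrier, counted from the separated molecules, rises by 1.7 kcal/mol on the way from the gas phase into the SMD (solvation model based on density) continuum model of acetonitrile, at B3LYP-D3(BJ)/def2-SVP, in electronic energy.

Where does the step lead? The path ends at a reaction energy of -30.6 kcal/mol between the minima at the two ends of the path, in electronic energy at ωB97M-V/def2-TZVP//B3LYP-D3(BJ)/def2-SVP in the gas phase. The geometry's own level gives a reaction energy of -28.7 kcal/mol between the minima at the two ends of the path, in electronic energy at B3LYP-D3(BJ)/def2-SVP in the gas phase. The relaxed molecules show a reaction energy of -34.1 kcal/mol between the separate, relaxed molecules of the two sides, in electronic energy at ωB97M-V/def2-TZVP//B3LYP-D3(BJ)/def2-SVP in the gas phase. The blind forecast of -17.0 kcal/mol for the reaction energy in electronic energy between the separate, relaxed molecules of the two sides at ωB97M-V/def2-TZVP//B3LYP-D3(BJ)/def2-SVP in the gas phase lies 17.1 kcal/mol over the calculated value.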